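Reading `CC(C)c1cc[n:3]cc1.C[C:9](=[O:5])[O:1][OH:2]>>CC(C)c1cc[n+:3]([O-:2])cc1.C[C:9]([OH:5])=[O:1]`, I start with what has to happen: N3-O2 and H2-O5 form, while O2-H2 and O2-O1 break. The step drawn here, read from left to right, is an oxidation of a pyridine at nitrogen to its N-oxide by a peracid. O2 ends up on the ring nitrogen N3, which carries a formal plus charge in the product, with a formal minus charge on O2. H2 moves onto O5, the carbonyl oxygen of the peracid. On the acid side, O1-C9 rises to a double bond and C9-O5 drops to a single bond, leaving acetic acid. The isopropyl group stays on the ring, across from N3, and takes no part in the bonds drawn as changing.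

What I want to know is how high this step stands, yet one saddle point can be quoted as several numbers. How high is it above the two starting molecules? What happens to that figure when vibrations, heat and the standard state enter? And what happens when the same structures go to another method?

The level here is ωB97M-V/def2-TZVP//B3LYP-D3(BJ)/def2-SVP in the gas phase and the kind of energy electronic energy, save where another is named; a barrier is measured from the separated molecules. For the bare saddle point, the calculation arrives at a barrier of 21.8 kcal/mol at ωB97M-V/def2-TZVP//B3LYP-D3(BJ)/def2-SVP in the gas phase, in electronic energy, above the separated molecules.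

Zero-point energy is the vibrational energy that a molecule keeps even in its lowest state. Including it, the step has a barrier of 21.5 kcal/mol at ωB97M-V/def2-TZVP//B3LYP-D3(BJ)/def2-SVP in the gas phase, in electronic energy with zero-point energy, above the separated molecules. At B3LYP-D3(BJ)/def2-SVP in the gas phase, electronic energy with zero-point energy in place of electronic energy moves the barrier, counted from the separated molecules, by 0.3 kcal/mol, which counts as about the same.

Enthalpy is the next kind of energy to try. Here the step has a barrier of 21.7 kcal/mol at ωB97M-V/def2-TZVP//B3LYP-D3(BJ)/def2-SVP in the gas phase, in enthalpy, above the separated molecules. At B3LYP-D3(BJ)/def2-SVP in the gas phase, enthalpy in place of electronic energy moves the barrier, counted from the separated molecules, by 0.1 kcal/mol, which counts as about the same.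

The step now shows a barrier of 31.2 kcal/mol at ωB97M-V/def2-TZVP//B3LYP-D3(BJ)/def2-SVP in the gas phase, in free energy (harmonic, 1 atm), above the separated molecules. At B3LYP-D3(BJ)/def2-SVP in the gas phase, free energy (harmonic, 1 atm) in place of electronic energy raises the barrier, counted from the separated molecules, by 9.4 kcal/mol.

The low modes get their own treatment in the next version, which gives a barrier of 33.5 kcal/mol at ωB97M-V/def2-TZVP//B3LYP-D3(BJ)/def2-SVP in the gas phase, in free energy (low modes after Grimme, 1 atm), above the separated molecules. At B3LYP-D3(BJ)/def2-SVP in the gas phase, free energy (low modes after Grimme, 1 atm) in place of electronic energy raises the barrier, counted from the separated molecules, by 11.7 kcal/mol.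

The standard state is the last switch to change. One version of the step then shows a barrier of 29.3 kcal/mol at ωB97M-V/def2-TZVP//B3LYP-D3(BJ)/def2-SVP in the gas phase, in free energy (harmonic, 1 M), above the separated molecules. At B3LYP-D3(BJ)/def2-SVP in the gas phase, free energy (harmonic, 1 M) in place of electronic energy raises the barrier, counted from the separated molecules, by 7.5 kcal/mol. The other version shows a barrier of 31.6 kcal/mol at ωB97M-V/def2-TZVP//B3LYP-D3(BJ)/def2-SVP in the gas phase, in free energy (low modes after Grimme, 1 M), above the separated molecules. At B3LYP-D3(BJ)/def2-SVP in the gas phase, free energy (low modes after Grimme, 1 M) in place of electronic energy raises the barrier, counted from the separated molecules, by 9.8 kcal/mol.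

So much for the kind of energy; now the method. The structures stay as they are, and only the energy is worked out anew. Keeping the structures of the saddle point and of the minima on both sides as B3LYP-D3(BJ)/def2-SVP gave them, the barrier in electronic energy above the separated molecules in the gas phase is 11.6 kcal/mol at B3LYP-D3(BJ)/def2-SVP, 13.9 kcal/mol at B3LYP/6-31G(d), 25.5 kcal/mol at M06-2X/def2-TZVP, 21.3 kcal/mol at ωB97X-D/def2-TZVP and 21.8 kcal/mol at ωB97M-V/def2-TZVP. Each method can also be set against the one that produced the geometries. Taking them one by one, with B3LYP-D3(BJ)/def2-SVP as the reference, B3LYP/6-31G(d)//B3LYP-D3(BJ)/def2-SVP gives a barrier, counted from the separated molecules, that is 2.3 kcal/mol higher, in electronic energy in the gas phase. Next, with B3LYP-D3(BJ)/def2-SVP as the reference, ωB97X-D/def2-TZVP//B3LYP-D3(BJ)/def2-SVP gives a barrier, counted from the separated molecules, that is 9.7 kcal/mol higher, in electronic energy in the gas phase. And finally, with B3LYP-D3(BJ)/def2-SVP as the reference, M06-2X/def2-TZVP//B3LYP-D3(BJ)/def2-SVP gives a barrier, counted from the separated molecules, that is 13.9 kcal/mol higher, in electronic energy in the gas phase.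

Past the saddle point lie the oxidised pyridine and the acid. The step has a reaction energy of -26.8 kcal/mol at ωB97M-V/def2-TZVP//B3LYP-D3(BJ)/def2-SVP in the gas phase, in electronic energy, between the minima at the two ends of the path. The geometry method gives a reaction energy of -30.4 kcal/mol at B3LYP-D3(BJ)/def2-SVP in the gas phase, in electronic energy, between the minima at the two ends of the path.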